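Start at the reactant end, with two separate molecules and none of the new bonds in place: the azide `CC[N:4]=[N+:7]=[N-:3]` and the ketone `C=CC(=O)[CH:5]=[CH2:2]`. The azide is a chain of three nitrogens, with the ethyl group on N4, the formal plus charge on N7 and the formal minus charge on N3. The ketone has a vinyl group on each side of its carbonyl carbon. One of these reacts, with C5 as the carbon next to the carbonyl and C2 as its methylene end. The other vinyl group and the carbonyl come through unchanged in the product `C=CC(=O)[C@H:5]1[N:4](CC)[N:7]=[N:3][CH2:2]1`.

As drawn, from left to right, this step is a 1,3-dipolar cycloaddition of an azide to an alkene.

Two bonds form, N4-C5 and N3-C2, and they close a ring of five atoms: C5, N4, N7, N3 and C2. As drawn, N4-N7 drops to a single bond, and C5-C2 drops to a single bond. N7-N3 is drawn double on both sides. What a chemist planning this step asks is where the transition state stands and how much energy it costs.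

The charges are IAO charges and the bond orders are of Wiberg's kind, in the IAO basis. Unless the sentence names something else, read every energy as electronic energy at B3LYP-D3(BJ)/def2-SVP in the gas phase and every barrier as measured from the complex of the two partners. The atoms to look at on the climb are N4 with C5, and N3 with C2. 26% of the way along the stretch of the path in which the bonds change, the electronic energy at B3LYP-D3(BJ)/def2-SVP in the gas phase lies 12.3 kcal/mol above the complex of the two partners; N4-C5 measures 2.35 Å (bond order 0.13), N3-C2 measures 2.34 Å (0.17).

Where does the transition state lie? The transition state lies at 48% of the stretch of the path in which the bonds change. The optimised structure there has the reacting atoms in a ring of five atoms, and it is s-trans: the oxygen of the carbonyl group on C5 stands on the side of its bond to C5 away from the double bond C5-C2.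

How high does that structure stand? The calculation gives a barrier of 16.3 kcal/mol at B3LYP-D3(BJ)/def2-SVP in the gas phase, in electronic energy, above the complex of the two partners. Beside it stands a barrier of 20.4 kcal/mol at ωB97M-V/def2-TZVP//B3LYP-D3(BJ)/def2-SVP in the gas phase, in electronic energy, above the complex of the two partners.

Is this transition state early or late? At the transition state the two forming bonds stand, on average, at 37% of their change in bond order; under 40% counts as early and over 60% as late, so it is early; the per cent of the stretch measures something else, the place on the way. Along the path the bonds change in one stage.

Past the transition state, N4 with C5 and N3 with C2 are again the atoms to look at. 97% of the way along the stretch of the path in which the bonds change, the electronic energy at B3LYP-D3(BJ)/def2-SVP in the gas phase lies 11.5 kcal/mol below the complex of the two partners; N4-C5 measures 1.61 Å (bond order 0.86), N3-C2 measures 1.53 Å (0.96). From the point at 97% of that stretch the energy has 9.7 kcal/mol yet to fall to the minimum at the product end of the path. For the step as a whole, the calculated path has a reaction energy of -21.2 kcal/mol at B3LYP-D3(BJ)/def2-SVP in the gas phase, in electronic energy, between the minima at the two ends of the path.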